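Let us stand at the board and take this slowly. We write the step as drawn, `CC[N:2]=[N+:4]=[N-:8].CCOC(=O)C[C:1]#[CH:5]>>CCOC(=O)C[c:1]1[n:2](CC)[n:4][n:8][cH:5]1`, and read off what sits on each reacting atom. On the left stands the azide, a chain of three nitrogens. N2 carries the ethyl group, N4 stands in the middle with a formal positive charge, and N8 is the terminal atom with a formal negative charge. Beside it stands the alkyne. C5 is the terminal carbon and carries a hydrogen. C1 carries a methylene group, and that methylene group is joined to the carbonyl carbon of the ethyl ester. So the ester group stands one carbon away from C1, and only a hydrogen sits on C5.

Now the right-hand side. Two bonds form: N2-C1 and N8-C5. The product as drawn holds a ring of five atoms. In that ring N2 and C1 are neighbours, with the ethyl group on one and the methylene group on the other, and C5 keeps its hydrogen. N4 and N8 carry no substituent there.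

As drawn, from left to right, this step is a 1,3-dipolar cycloaddition of an azide to an alkyne.

Two conventions go in the corner of the board. Energies are given in electronic energy at B3LYP-D3(BJ)/def2-SVP in the gas phase, unless something else is named, and a barrier is counted from the complex of the two partners. Bond orders are Wiberg bond orders in the IAO basis. Along the path the bonds change in one stage.

Now we walk along the path from the reactant end, with our eyes on N2, C1, N8 and C5. Where does the transition state lie? The transition state is reached at 30% of the stretch of the path in which the bonds change. How high is the climb to that point? The calculation gives an 18.7 kcal/mol barrier at B3LYP-D3(BJ)/def2-SVP in the gas phase, in electronic energy, above the complex of the two partners. Beside it stands a 23.0 kcal/mol barrier at ωB97M-V/def2-TZVP//B3LYP-D3(BJ)/def2-SVP in the gas phase, in electronic energy, above the complex of the two partners. And how far have the forming bonds come there: is this transition state early or late? Early or late is judged here by the bond orders: on average the two forming bonds have come 22% of their way at the transition state (early under 40%, late over 60%), which makes it early; the place on the way, in per cent of the stretch, is a second measure.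

Next we watch the atom pairs N2 and C1, N8 and C5. 50% of the way along the stretch of the path in which the bonds change the electronic energy at B3LYP-D3(BJ)/def2-SVP in the gas phase lies 11.4 kcal/mol above the complex of the two partners; N2-C1 measures 2.04 Å (bond order 0.52), N8-C5 measures 1.85 Å (0.67).

We stay with the same two pairs of atoms and move on along the stretch. 96% of the way along that stretch the energy lies at -53.6 kcal/mol; N2-C1 measures 1.50 Å (bond order 1.14), N8-C5 measures 1.39 Å (1.29).

At 96% of that stretch the path is not yet at its end: the energy there lies 16.1 kcal/mol above the minimum at the product end of the path. The step as drawn carries a -69.7 kcal/mol reaction energy at B3LYP-D3(BJ)/def2-SVP in the gas phase, in electronic energy, between the minima at the two ends of the path.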